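Notes on this one, for later. The forecaster could see the drawn structures, the bonds that change, the level and the medium; it could see no number from the calculation.

The step as drawn: `O=[S@@:4]1[CH2:2][CH:7]=[CH:5][C@@H:3](c2ccccn2)[O:1]1>>O=[S:4]=[O:1].c1ccc(/[CH:3]=[CH:5]\[CH:7]=[CH2:2])nc1`. The step drawn here, read from left to right, is a retro-hetero-Diels-Alder loss of sulfur dioxide from a sultine to a diene.

Reading the left side: the ring has six atoms, going round S4, C2, C7, C5, C3, O1, and O1 closes back onto S4. Sulfur carries a second oxygen outside the ring, C3 carries the pyridyl group, and C2 is an unsubstituted methylene. C7 and C5 share the one double bond of the ring. Two bonds break, C2-S4 and C3-O1. On the right, C7-C5 drops to a single bond, C2-C7 rises to a double bond, C5-C3 rises to a double bond, and O1-S4 rises to a double bond in sulfur dioxide.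

The forecaster reasoned that the price of the step would be the partial loss of two sigma bonds. It argued that the stability of sulfur dioxide as a leaving fragment should offset some of that cost. The forecaster reasoned from those two terms to a figure for the barrier.

For the two lengths, the forecaster reasoned that the pyridyl group on C3 should delocalize the partial positive or radical character that would build up as C3-O1 stretched. It thought that this should make C3-O1 the more favorable cleavage, and it expected that bond to be the more advanced of the two. The forecaster assumed that C2-S4 would still be the longer of the two in absolute terms, since it thought that bond intrinsically longer and weaker.

The forecaster expected the step to cost energy overall, and it judged the transition state central.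

Now the calculation. For the energies, here the level is ωB97M-V/def2-TZVP//B3LYP-D3(BJ)/def2-SVP in the gas phase, energies are told in electronic energy and a barrier is measured from the minimum at the reactant end of the path, save where something else is named. The path computed for this step runs through the endo saddle point. The path has a single stage. The overall balance of the step is a reaction energy of 1.8 kcal/mol at ωB97M-V/def2-TZVP//B3LYP-D3(BJ)/def2-SVP in the gas phase, in electronic energy, between the minima at the two ends of the path. The climb comes out as a 25.5 kcal/mol barrier at ωB97M-V/def2-TZVP//B3LYP-D3(BJ)/def2-SVP in the gas phase, in electronic energy, above the minimum at the reactant end of the path. The blind forecast of 22.0 kcal/mol for the barrier in electronic energy above the minimum at the reactant end of the path at ωB97M-V/def2-TZVP//B3LYP-D3(BJ)/def2-SVP in the gas phase turned out 3.5 kcal/mol too low.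

On to the geometry. The sulfur side of the ring opens from C2-S4 at 1.87 Å at the reactant end of the path to C2-S4 at 2.20 Å at the transition state. The forecast of 2.45 Å for C2-S4 turned out 0.25 Å too long.

The oxygen side goes from C3-O1 at 1.44 Å at the reactant end of the path to C3-O1 at 2.02 Å at the transition state. The forecast of 2.15 Å for C3-O1 turned out 0.13 Å too long, which counts as a hit.

Now the bonding. For the terms used from here on, by bond order is meant the Wiberg bond order in the IAO basis, by charge the IAO charge, at B3LYP-D3(BJ)/def2-SVP. Along the carbon chain the calculation has C2-C7 with a bond order of 1.32 at the transition state, C5-C3 with a bond order of 1.35 and C7-C5 with a bond order of 1.50. The ring oxygen and sulfur share O1-S4 with a bond order of 1.09.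

Charges on that same pair: the oxygen goes from -0.57 e on O1 at the reactant end of the path to -0.71 e on O1 at the transition state. Sulfur goes from 1.25 e on S4 at the reactant end of the path to 1.28 e on S4 at the transition state.

Back to the two bonds that break. The bond order of C3-O1 at the transition state, 0.35, is smaller than that of C2-S4, 0.46. Counted as progress, C2-S4 stands at 45% of its change in bond order at the transition state. On the oxygen side, C3-O1 stands at 62% of its change in bond order. At the transition state, C2-S4 is less advanced than C3-O1. The two breaking bonds have made 53% of their change in bond order on average at the transition state. The blind forecast that the transition state would be central holds: the transition state is central.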